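A: Take the groups on the reacting atoms in `[nH]1c(c(Cl)cc1C(=O)/[CH:2]=[CH:4]/c1cc(OC)c(cc1)OC)Cl.[CH:7]1[CH:9]=[CH:3]C[CH:5]=1>>c1(c(Cl)[nH]c(C([C@H:2]2[C@H:5]3C[C@H:3]([CH:9]=[CH:7]3)[C@@H:4]2c2cc(c(OC)cc2)OC)=O)c1)Cl`. C4 bears a dimethoxyphenyl ring, and C2 bears a ketone carbonyl group, whose other side is a pyrrole ring with two chlorines. C3 and C5 are the ends of the diene, each joined to the ring's methylene carbon.

B: Which bonds change?

A: C4-C3 forms and C2-C5 forms. C4-C2 falls to a single bond, C3-C9 and C7-C5 drop to single bonds, and C9-C7 becomes a double bond. Read left to right, the step is a Diels-Alder reaction.

B: What would one expect from the structures for the barrier?

A: The forecaster had the drawings, the bonds that change, the method and what was asked, and no number. The forecaster expected the carbonyl group to activate the alkene and the chlorinated pyrrole to add a little to that.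

B: And against that activation?

A: The forecaster reasoned that the dimethoxyphenyl ring on C4 would work against it because conjugation into the carbonyl group would be partly lost at the transition state. The forecaster concluded that this loss and the extra substituent on the alkene would raise the barrier above that of an unsubstituted vinyl ketone.

B: And the geometry?

A: The forecaster reasoned that the carbonyl group would polarise the alkene and make C4 the electrophilic end. The forecaster expected C4-C3 to be the shorter forming bond and C2-C5 the longer one, with a moderate gap between them.

B: What does the optimised transition state have?

A: C4-C3 at the saddle, 2.13 Å, is shorter than C2-C5, 2.29 Å. The blind guess of 2.12 Å for C4-C3 in the transition structure came out 0.01 Å too short. The forecast of 2.36 Å for C2-C5 was 0.07 Å too long.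

B: And the electrons in that structure?

A: GFN2-xTB provided charges and Wiberg bond orders. The new bonds show a C4-C3 bond order of 0.35 in the transition state and a C2-C5 bond order of 0.26. The alkene has a C4-C2 bond order of 1.40. The diene has a C3-C9 bond order of 1.43, a C9-C7 bond order of 1.40 and a C7-C5 bond order of 1.49.

B: Which partner gives electrons?

A: The cyclopentadiene has given up electron density at the transition state, and the substrate has taken up electron density at the saddle point.

B: How high is the climb?

A: The measure is gas-phase electronic energy, from the isolated molecules. Both energies and geometries were produced by OrbMol v2 (a neural network potential). The potential approximates ωB97M-V/def2-TZVPD. Geometries and energies both include a correction from a small network taught on like steps at the potential's target DFT level. The step has a 12.4 kcal/mol barrier. The blind forecast of 14.0 kcal/mol for the barrier lay 1.6 kcal/mol too high. The path was followed from one starting conformer.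

B: And the energy of the two sides?

A: The computation finds a -25.9 kcal/mol reaction energy between the separated, relaxed molecules of the two sides. The carbonyl group on the alkene lies away from the diene (exo), and the other approach is not told here.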